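The forecaster thought first of the silicon on nitrogen. I set down what it saw: `C[C:8](=[O:9])[N:2](c1ccccc1Cl)[SiH3:3]>>C/[C:8]([O:9][SiH3:3])=[N:2]\c1ccccc1Cl`. I read the left side. N2 carries three groups: the silyl group, an aryl ring and the carbonyl carbon C8. The ring has chlorine on the position next to the carbon bound to N2. C8 carries a methyl group and is double bonded to O9. Now I read the right side. Si3 is bound to O9. N2 is double bonded to C8 and keeps its aryl ring. The step drawn here, read from left to right, is a 1,3-shift of a silyl group from nitrogen to oxygen. That fixes my list. Si3-O9 forms. Si3-N2 breaks. N2-C8 rises to a double bond. C8-O9 drops to a single bond. The methyl group and the chlorine stay where they are as drawn.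

Now the forecast, one step at a time. The forecaster pictured a cyclic transition state with Si3 bound to N2 and O9 at once. It reasoned that silicon would take up a roughly trigonal bipyramidal shape there. The forecaster mistakenly assumed that N2 and O9 would occupy axial-like positions, though in so small a ring they cannot both be axial. It thought silicon would accommodate such a hypervalent geometry readily. The forecaster argued that the cyclic geometry would still cost energy. It reasoned that the amide would lose part of its conjugation on the way. The forecaster concluded that these costs would decide the height of the barrier. The forecaster reasoned that the chlorine-bearing ring would draw density from N2. That should weaken Si3-N2 and ease the departure of silicon. The forecaster judged that silicon would strongly prefer oxygen as the harder partner. That preference should place the transition state on the early side of central. The forecaster expected both partial bonds to be stretched there. It reasoned that Si3-O9 would still be the longer of the two.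

I turn to the calculation now, and I take the energies.

What follows is electronic energy at PBE0-D3(BJ)/def2-SVP on geometries from B3LYP-D3(BJ)/def2-SVP in the gas phase wherever nothing else is named, with each barrier counted from the minimum at the reactant end of the path. I start with the two ends of the path. The step carries a reaction energy in electronic energy between the minima at the two ends of the path at PBE0-D3(BJ)/def2-SVP//B3LYP-D3(BJ)/def2-SVP in the gas phase that comes to 4.0 kcal/mol. Next question: how high is the pass? The climb comes out as a barrier of 11.7 kcal/mol in electronic energy above the minimum at the reactant end of the path at PBE0-D3(BJ)/def2-SVP//B3LYP-D3(BJ)/def2-SVP in the gas phase. The blind forecast of 26.0 kcal/mol for the barrier in electronic energy above the minimum at the reactant end of the path at PBE0-D3(BJ)/def2-SVP//B3LYP-D3(BJ)/def2-SVP in the gas phase came out 14.3 kcal/mol too high.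

What kind of path is it? The path runs in one stage. The saddle point comes with a single imaginary frequency of 284i cm-1. Si3-O9 makes up 55% of the stretching of the two forming and breaking bonds in the imaginary mode, and Si3-N2 makes up 45% of the stretching of the two forming and breaking bonds in the imaginary mode.

Now the distances. I hold each bond to its own number. Silicon starts out on nitrogen, with Si3-N2 measuring 1.80 Å at the reactant end of the path. The optimised saddle point has Si3-N2 measuring 2.04 Å at the transition state. The forecast of 2.02 Å for Si3-N2 came out 0.02 Å too short, which counts as a hit. I move to the oxygen side. Here the structure shows Si3-O9 measuring 1.94 Å. For that distance, the forecast of 2.18 Å for Si3-O9 came out 0.24 Å too long. At the far end I have Si3-O9 measuring 1.72 Å at the product end of the path.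

Distances are one measure. Bond orders are the next. The bond orders are of Wiberg's kind, in the IAO basis and the charges are IAO charges, at B3LYP-D3(BJ)/def2-SVP. The saddle point has Si3-O9 with a bond order of 0.44 at the transition state and Si3-N2 with a bond order of 0.45. The carbon frame beside them has N2-C8 with a bond order of 1.48 and C8-O9 with a bond order of 1.33.

What do the atoms carry? I compare each atom with itself. The calculation has Si3 with a charge of 0.75 e at the reactant end of the path and Si3 with a charge of 0.78 e at the transition state. Oxygen goes from O9 with a charge of -0.47 e at the reactant end of the path to O9 with a charge of -0.52 e at the transition state.

How far have the two bonds come? Si3-O9 has made 58% of its change in bond order, and Si3-N2 has made 46% of its change in bond order. On average the two forming and breaking bonds stand at 52% of their change in bond order. On the look of the saddle point: the blind forecast that the transition state would be early does not hold: this is a central transition state.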